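`N#CC[C:5](CC#N)=[S+:2][O-:3].C[C:8]#[C:7]CC#N`

A ring of five reacting atoms, C5, S2, O3, C8 and C7, stands at the saddle point of the step `N#CC[C:5](CC#N)=[S+:2][O-:3].C[C:8]#[C:7]CC#N>>C[C:8]1=[C:7](CC#N)[C:5](CC#N)(CC#N)[S:2][O:3]1`. As drawn, from left to right, this step is a 1,3-dipolar cycloaddition of a sulfine (a thiocarbonyl oxide) to an alkyne.

On the left, C5 carries two cyanomethyl groups and is doubly bonded to S2, which bears a formal positive charge, while O3 on S2 bears a formal negative charge. In `C[C:8]#[C:7]CC#N`, C7 and C8 share a triple bond, with a cyanomethyl group on C7 and a methyl group on C8. Two bonds form: C5-C7 and O3-C8. C5-S2 drops to a single bond, and C7-C8 is drawn as a double bond on the right. The product `CC1=C(CC#N)C(CC#N)(CC#N)SO1` has a five-membered ring and carries no formal charges.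

The saddle point and the minima on both sides were optimised at B3LYP-D3(BJ)/def2-SVP, and every other level here is a single point on those geometries. How high is the barrier of this step at that level, and what number does each other level give for the same saddle point?

Throughout, energies are given in electronic energy at B3LYP-D3(BJ)/def2-SVP in the gas phase and a barrier is counted from the separated molecules, unless something else is named. The step has a barrier of 9.6 kcal/mol at B3LYP-D3(BJ)/def2-SVP in the gas phase, in electronic energy, above the separated molecules. The first single point on those structures yields a barrier of 22.0 kcal/mol at B3LYP/def2-SVP//B3LYP-D3(BJ)/def2-SVP in the gas phase, in electronic energy, above the separated molecules. The second comes to a barrier of 14.6 kcal/mol at M06-2X/6-311+G(d,p)//B3LYP-D3(BJ)/def2-SVP in the gas phase, in electronic energy, above the separated molecules. The third gives a barrier of 17.4 kcal/mol at ωB97X-D/6-311+G(d,p)//B3LYP-D3(BJ)/def2-SVP in the gas phase, in electronic energy, above the separated molecules.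

Now the reaction energies. For the step as drawn, the calculation finds a -65.7 kcal/mol reaction energy at B3LYP-D3(BJ)/def2-SVP in the gas phase, in electronic energy, between the separate, relaxed molecules of the two sides. With the first single point comes a -54.1 kcal/mol reaction energy at B3LYP/def2-SVP//B3LYP-D3(BJ)/def2-SVP in the gas phase, in electronic energy, between the separate, relaxed molecules of the two sides. The second brings a -64.8 kcal/mol reaction energy at M06-2X/6-311+G(d,p)//B3LYP-D3(BJ)/def2-SVP in the gas phase, in electronic energy, between the separate, relaxed molecules of the two sides. The third brings a -62.6 kcal/mol reaction energy at ωB97X-D/6-311+G(d,p)//B3LYP-D3(BJ)/def2-SVP in the gas phase, in electronic energy, between the separate, relaxed molecules of the two sides.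

What separates each barrier from the one at the geometry's own level? The dispersion term is the opening entry. At B3LYP-D3(BJ)/def2-SVP, in electronic energy, the D3(BJ) dispersion term lowers the barrier, counted from the separated molecules, by 12.4 kcal/mol. Then, for the second single point, from B3LYP-D3(BJ)/def2-SVP to M06-2X/6-311+G(d,p)//B3LYP-D3(BJ)/def2-SVP the barrier, counted from the separated molecules, rises by 5.0 kcal/mol; both barriers are in electronic energy in the gas phase. And for the third single point, from B3LYP-D3(BJ)/def2-SVP to ωB97X-D/6-311+G(d,p)//B3LYP-D3(BJ)/def2-SVP the barrier, counted from the separated molecules, rises by 7.8 kcal/mol; both barriers are in electronic energy in the gas phase. Outside that comparison, for steps of this kind the more reliable ωB97M-V/def2-TZVP puts the reaction energy about 7 kcal/mol higher than ωB97X-D/6-311+G(d,p) does, which would make it about -56 kcal/mol for this step. ωB97M-V/def2-TZVP also gives this step a barrier of 20.3 kcal/mol.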